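I read the drawings before anything else. Two azides meet one alkene: `C[N:3]=[N+:8]=[N-:1]` in the methyl member, `N#Cc1cccc([N:3]=[N+:8]=[N-:1])c1` in the 3-cyanophenyl member, and `[CH2:6]=[C:4](C)[N+](=O)[O-]` in both. The alkene carries a nitro group and a methyl group on C4, and C6 is its methylene end. The azide chain runs N3, N8, N1, and the varied group sits on N3. That group is the one change. It stands directly on a reacting atom: N3-C6 forms at one end of the chain, and N1-C4 forms at the other. The reacting atoms make a ring of five atoms at the transition state.

A forecaster saw these drawings and no numbers. The forecaster reasoned that the nitro alkene would accept electrons and the azide would give them. It reasoned that a methyl group on N3 would push density into the azide and would make N1 more willing to give to C4, but it probably mistook the ends, since the azide's nucleophilic end is the substituted N3 and the nitro alkene's electrophilic carbon is C6. It thought an aryl group would pull the azide's electrons into the ring, and it expected the meta cyano group to withdraw further. The forecaster argued that conjugation with the ring would stiffen the azide against bending. The forecaster expected the methyl member to have the lower barrier, and it guessed a figure for the gap.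

What follows is electronic energy at ωB97M-V/def2-TZVP on geometries from B3LYP-D3(BJ)/def2-SVP in the gas phase wherever nothing else is named, with each barrier counted from the separated molecules. On the order of the two members: the blind forecast that the methyl member would have the lower barrier holds: the barrier in electronic energy above the separated molecules at ωB97M-V/def2-TZVP//B3LYP-D3(BJ)/def2-SVP in the gas phase for the methyl member, 15.2 kcal/mol, is lower than that for the 3-cyanophenyl member, 18.0 kcal/mol. Going from the methyl member to the 3-cyanophenyl member, the barrier in electronic energy above the separated molecules at ωB97M-V/def2-TZVP//B3LYP-D3(BJ)/def2-SVP in the gas phase of the 3-cyanophenyl member lies 2.8 kcal/mol above that of the methyl member. The blind forecast of 2.0 kcal/mol for the gap by which the methyl member would lie below the other, both barriers taken in electronic energy above the separated molecules at ωB97M-V/def2-TZVP//B3LYP-D3(BJ)/def2-SVP in the gas phase, came out 0.8 kcal/mol too small, which counts as a hit. I set the same two members side by side once more: the barrier in electronic energy above the separated molecules at B3LYP-D3(BJ)/def2-SVP in the gas phase for the 3-cyanophenyl member, 12.5 kcal/mol, is higher than that for the methyl member, 10.1 kcal/mol.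

I commit to those barriers and turn to the structures at the saddle point. By bond order is meant the Wiberg bond order in the IAO basis, by charge the IAO charge, at B3LYP-D3(BJ)/def2-SVP. Where on the path does the saddle point sit? The transition state is early in both members. The varied group stands on N3, and I ask about that atom's new bond now: N3-C6 at the transition state of the methyl member, 2.03 Å, is shorter than that bond at the transition state of the 3-cyanophenyl member, 2.07 Å. The other end of the chain comes next, at the carbon with the nitro group: N1-C4 at the transition state of the methyl member, 2.27 Å, is longer than that bond at the transition state of the 3-cyanophenyl member, 2.20 Å.

Each member can also be read on its own. I hold the two new bonds of the methyl member against each other: N1-C4 at the transition state of the methyl member, 2.27 Å, is longer than N3-C6, 2.03 Å. I do the same for the 3-cyanophenyl member: N3-C6 at the transition state of the 3-cyanophenyl member, 2.07 Å, is shorter than N1-C4, 2.20 Å.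

I check the four atoms at the ends of those bonds: the two members are about the same in the charge on N3, the charge on N1, the charge on C6 and the charge on C4, all at the transition state. Where does the step end? Both members close to a five-membered ring, and the reaction energy in electronic energy between the separate, relaxed molecules of the two sides at ωB97M-V/def2-TZVP//B3LYP-D3(BJ)/def2-SVP in the gas phase for the methyl member, -30.8 kcal/mol, and that for the 3-cyanophenyl member, -29.8 kcal/mol, are about the same.

And the two distances at the transition state beside the barrier?

In this pair the lower barrier in electronic energy above the separated molecules at ωB97M-V/def2-TZVP//B3LYP-D3(BJ)/def2-SVP in the gas phase goes with the longer N1-C4 distance at the transition state.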